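In `C[N+:5]([B-:9](F)(F)[CH2:7][C:2](c1cccc(F)c1)=[CH2:4])=[CH2:6]>>C[N:5]([B:9](F)F)[CH2:6][CH2:4][C:2](c1cccc(F)c1)=[CH2:7]`, C4-C6 has to form and C7-B9 has to break. As drawn, from left to right, this step is a transfer of the allyl group from boron to the imine carbon within the adduct of an allylborane with an imine, over a ring of six, giving an aminoborane.

Other bonds of the drawing change in the same step. C2-C7 rises to a double bond, C4-C2 drops to a single bond, and N5-C6 drops to a single bond. Which groups stand on these atoms? C2 carries the fluorophenyl group, N5 a methyl group and B9 two fluorine atoms. The reactant is drawn with a formal positive charge on N5 and a formal negative charge on B9, and the product is drawn with neither.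

In how many stages do these bonds change along the path? Along the path the bonds change in one stage.

What does the saddle point look like? C2, C4, C6, N5, B9 and C7 form a ring of six there, in the shape of a boat. The optimised structure has C4-C6 at 2.10 Å and C7-B9 at 1.85 Å at the transition state. The yardsticks for these two distances come from the ends of the path: C4-C6 measuring 1.54 Å at the product end of the path and C7-B9 measuring 1.63 Å at the reactant end of the path.

To put a measure on the changes, the charges are IAO charges and the bond orders are of Wiberg's kind, in the IAO basis, at B3LYP-D3(BJ)/def2-SVP. How far has each of the two bonds come? C4-C6 has covered 47% of the way to its product bond order at the transition state, and C7-B9 has covered 34% of the way to its product bond order.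

Where, then, does the saddle point lie between reactant and product? On average the two forming and breaking bonds stand at 40% of their change in bond order, and the transition state is central.

What of the ring bonds that neither form nor break? In the calculation the saddle point has a C2-C7 bond order of 1.29 at the transition state, a C4-C2 bond order of 1.38 and an N5-C6 bond order of 1.41. B9-N5 is drawn single on each side of the arrow, and there the computed structure has a B9-N5 bond order of 0.87.

Does the imine carbon take up charge on the way to the saddle point? C6 carries -0.05 e on C6 at the reactant end of the path, and then -0.09 e on C6 at the transition state. The other end of the new bond, C4, carries -0.34 e on C4 at the reactant end of the path, and then -0.33 e on C4 at the transition state.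

How high is the climb to this point? Unless something else is named, barriers are counted from the minimum at the reactant end of the path and given in electronic energy, in the gas phase, at ωB97M-V/def2-TZVP//B3LYP-D3(BJ)/def2-SVP. The calculation finds a barrier that comes to 15.5 kcal/mol in electronic energy above the minimum at the reactant end of the path at ωB97M-V/def2-TZVP//B3LYP-D3(BJ)/def2-SVP in the gas phase.

Where does the step end? The computed profile closes with a -25.9 kcal/mol reaction energy in electronic energy between the minima at the two ends of the path at ωB97M-V/def2-TZVP//B3LYP-D3(BJ)/def2-SVP in the gas phase.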